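How does this nitrone add to this alkyne, which bonds change, and how high is the climb?

Let us take it slowly and begin with what the drawing itself tells us. In `c1ccc([N+:9](=[CH2:8])[O-:3])cc1`, N9 carries a phenyl ring and the formal positive charge. It is double-bonded to C8, a methylene carbon with two hydrogens, and singly bonded to O3, which carries the formal negative charge. In `Clc1ccc([C:4]#[CH:7])cc1`, a triple bond joins C4 to C7. C4 carries a phenyl ring with chlorine in the para position, and C7 carries one hydrogen.

Now put both partners and the result side by side. The step as drawn is `c1ccc([N+:9](=[CH2:8])[O-:3])cc1.Clc1ccc([C:4]#[CH:7])cc1>>Clc1ccc([C:4]2=[CH:7][CH2:8][N:9](c3ccccc3)[O:3]2)cc1`.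

The step drawn here, read from left to right, is a 1,3-dipolar cycloaddition of a nitrone to an alkyne.

Read the two sides atom by atom. Two bonds form, C8-C7 and O3-C4. The drawn product `Clc1ccc([C:4]2=[CH:7][CH2:8][N:9](c3ccccc3)[O:3]2)cc1` holds a five-membered ring. Going round that ring, you pass O3, N9, C8, C7 and C4. The phenyl ring stays on N9, the chlorine-bearing ring stays on C4, and the hydrogen stays on C7. C8-N9 is drawn double on the left and single on the right. C7-C4 is drawn triple on the left and double on the right. The formal charges on N9 and O3 are gone from the right-hand side.

Before we walk along the path, we need two conventions. To keep the accounts straight, unless something else is named, barriers are counted from the complex of the two partners and given in electronic energy, in the gas phase, at B3LYP-D3(BJ)/def2-SVP. Also, bond orders are Wiberg bond orders in the IAO basis.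

Now keep your eye on C8-C7 and O3-C4. At 25% of the stretch of the path in which the bonds change, the electronic energy at B3LYP-D3(BJ)/def2-SVP in the gas phase is 11.4 kcal/mol above the complex of the two partners, with C8-C7 at 2.33 Å (bond order 0.20), O3-C4 at 2.39 Å (0.14).

Where does the transition state lie? 35% of the stretch of the path in which the bonds change lies before the transition state.

And how high is it? The calculation puts the climb at a 12.5 kcal/mol barrier at B3LYP-D3(BJ)/def2-SVP in the gas phase, in electronic energy, above the complex of the two partners. Beside it stands a 15.6 kcal/mol barrier at ωB97M-V/def2-TZVP//B3LYP-D3(BJ)/def2-SVP in the gas phase, in electronic energy, above the complex of the two partners.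

Is this transition state early or late? Early or late is judged here by the bond orders: on average the two forming bonds have come 28% of their way at the transition state (early under 40%, late over 60%), which makes it early; the place on the way, in per cent of the stretch, is a second measure.

Do C8-C7 and O3-C4 change together or one after the other? Along the path O3-C4 lags behind C8-C7. Take each bond on its own: C8-C7 has made half of its change by 44% of the stretch of the path in which the bonds change, and O3-C4 has made half of its change by 63% of that stretch. Along the path the bonds change in one stage.

Now look again at C8-C7 and O3-C4, the two bonds of the new ring. At 75% of the stretch of the path in which the bonds change, the electronic energy at B3LYP-D3(BJ)/def2-SVP in the gas phase is 12.0 kcal/mol below the complex of the two partners, with C8-C7 at 1.60 Å (bond order 0.92), O3-C4 at 1.87 Å (0.65).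

Note that the point at 75% of that stretch is not the path's end: its energy stands 34.6 kcal/mol above the minimum at the product end of the path. For the step as a whole, the calculation gives a -46.6 kcal/mol reaction energy at B3LYP-D3(BJ)/def2-SVP in the gas phase, in electronic energy, between the minima at the two ends of the path.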